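`CCC(=O)[C:3](=[CH2:2])[CH2:8][N+:5](C)(C)[O-:1]>>CCC(=O)[C:3]([CH2:2][O:1][N:5](C)C)=[CH2:8]`

`CCO[C:3](=[CH2:2])[CH2:8][N+:5](C)(C)[O-:1]>>CCO[C:3]([CH2:2][O:1][N:5](C)C)=[CH2:8]`

Read from left to right, both reactions drawn here are of one class: each is a [2,3]-Meisenheimer rearrangement of an allylic amine oxide.

One group separates the two structures: C3 carries a propanoyl group in the propanoyl member and an ethoxy group in the ethoxy member. The propanoyl group is attached to C3 through its carbonyl carbon, the ethoxy group through its oxygen. The rest of the reacting framework is the same in both. Each starting molecule is an amine oxide: the positively charged nitrogen N5 carries two methyl groups, the negatively charged oxygen O1 and the methylene carbon C8. C8 is bonded to C3, and C3 is joined by a double bond to the terminal methylene carbon C2. In both members, C2-O1 forms and C8-N5 breaks in the same step. C2-C3 drops to a single bond, and C3-C8 rises to a double bond. The changed group stands on C3, an atom that takes part in neither the forming bond nor the breaking one; C3 is directly bonded to C2 and to C8, the carbons of those two bonds. Each product has a neutral nitrogen N5 bearing two methyl groups and bonded to O1, with O1 bonded to C2. C8 is a terminal methylene carbon, and C3 keeps the propanoyl or ethoxy group.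

The geometries come from B3LYP-D3(BJ)/def2-SVP for both kinds of energy, the harmonic frequencies from the same level; all barriers here come from one level, B3LYP-D3(BJ)/def2-SVP, in the gas phase; two barriers that lie 1.0 kcal/mol or less apart count as too close to call; both members' barriers are counted from the reactant at its lowest located minimum; for the free energies every molecule counts as an ideal gas at 1 atm and 298.15 K.

The propanoyl member's barrier stands at 10.0 kcal/mol and the ethoxy member's at 14.8 kcal/mol in electronic energy, a gap of 4.8 kcal/mol with the propanoyl member as the lower.

The propanoyl member comes to a barrier of 9.6 kcal/mol in free energy, the ethoxy member to one of 14.1 kcal/mol: the two lie 4.5 kcal/mol apart, and the propanoyl member has the lower barrier.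

The change from electronic energy to free energy moves the propanoyl member's barrier by -0.4 kcal/mol and the ethoxy member's by -0.7 kcal/mol: the gap (the ethoxy member's barrier less the propanoyl member's) goes from +4.8 kcal/mol to +4.5 kcal/mol and so moves by 0.3 kcal/mol.

Over 196 counted pairs, made of 103 reactions of this class, 1.2 kcal/mol is the median size of a barrier's move and 0.6 kcal/mol that of a gap's; eight of ten gaps move by 1.0 kcal/mol or less; of the 110 pairs whose gap is called in electronic energy, the order in free energy is the same in 94, the reverse in none and too close to call in 16; this pair is one of those counted.

As for a further pair of this class, carry the gap over from electronic energy to free energy unchanged and allow 1.0 kcal/mol, which covers eight cases of ten; against a gap's 0.6 kcal/mol, a barrier's own median move is 1.2 kcal/mol: twice as much or more; the 1.0 kcal/mol comes from the spread of the gaps' moves and says nothing of the error of the harmonic treatment.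

This pair's gap moves by 0.3 kcal/mol, within the allowance of 1.0 kcal/mol; the order of the two holds, with the propanoyl member the lower in electronic energy as in free energy.

How often such an estimate holds was counted on some computed cases of the class; for further cases it may hold less often.

Outside that comparison, on the same geometries, the more reliable ωB97M-V/def2-TZVP gives electronic barriers of 17.3 kcal/mol for the propanoyl member and 28.3 kcal/mol for the ethoxy member.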